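Let us start with the reactant as drawn, `CC(=O)O[C:6]1=[C:5](C(F)(F)F)[C@@H:3]2CC[C@H:2]1[C:8]2=[O:7]`. C6 carries an acetoxy group through its oxygen, C5 carries a trifluoromethyl group, and C5 and C6 share the double bond. Next to C5 stands C3, and next to C6 stands C2. These two bridgehead carbons each hold one hydrogen, and the carbonyl carbon C8, with its oxygen O7, links them. We are looking at a six-membered carbon ring with a one-carbon bridge across it.

Now we write the whole step on the board: `CC(=O)O[C:6]1=[C:5](C(F)(F)F)[C@@H:3]2CC[C@H:2]1[C:8]2=[O:7]>>CC(=O)O[C:6]1=[CH:2]CC[CH:3]=[C:5]1C(F)(F)F.[C-:8]#[O+:7]`. As drawn, from left to right, this step is a cheletropic loss of carbon monoxide from a cyclic ketone to a diene. Let us read it through. C3-C8 and C2-C8 both break, so C8 leaves with O7 as a separate molecule, and C8-O7 rises to a triple bond. On the ring, C3-C5 rises to a double bond, C6-C2 rises to a double bond, and C5-C6 drops to a single bond. The acetoxy and trifluoromethyl groups stay on their carbons, and the product keeps a six-membered ring.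

So what do we mean when we say "the barrier" of this step? How high is the saddle point, from where do we count it, and how does the number read at other levels on the same geometries? We fix our convention now: what follows is electronic energy at ωB97M-V/def2-TZVP on geometries from B3LYP-D3(BJ)/def2-SVP in the gas phase, with each barrier counted from the reactant at its lowest located minimum, wherever nothing else is named. For the departure of C8 and O7, the calculation gives a barrier that comes to 37.2 kcal/mol above the reactant at its lowest located minimum, in electronic energy at ωB97M-V/def2-TZVP//B3LYP-D3(BJ)/def2-SVP in the gas phase.

The left side of the step holds one molecule, so our count starts from that molecule. The minimum at the reactant end of the path is a starting point of its own, and we write it on the board as well. Counted from there, the step has a barrier that comes to 37.2 kcal/mol above the minimum at the reactant end of the path, in electronic energy at ωB97M-V/def2-TZVP//B3LYP-D3(BJ)/def2-SVP in the gas phase.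

Now we keep the structures and change only the energy method. Level after level on the same structures (the saddle point and the minima on both sides, from B3LYP-D3(BJ)/def2-SVP), the barrier in electronic energy above the reactant at its lowest located minimum in the gas phase reads 34.5 kcal/mol at B3LYP-D3(BJ)/def2-SVP, 34.6 kcal/mol at M06-2X/6-311+G(d,p), 41.4 kcal/mol at PBE0-D3(BJ)/def2-SVP, 39.5 kcal/mol at ωB97X-D/6-311+G(d,p) and 37.2 kcal/mol at ωB97M-V/def2-TZVP. Let us take three of these, one at a time, against the level that supplied the geometries. For the first pair, going from B3LYP-D3(BJ)/def2-SVP to M06-2X/6-311+G(d,p)//B3LYP-D3(BJ)/def2-SVP, in electronic energy in the gas phase, moves the barrier, counted from the reactant at its lowest located minimum, by 0.1 kcal/mol: the two values count as about the same. On the next line of the board, going from B3LYP-D3(BJ)/def2-SVP to PBE0-D3(BJ)/def2-SVP//B3LYP-D3(BJ)/def2-SVP, in electronic energy in the gas phase, raises the barrier, counted from the reactant at its lowest located minimum, by 6.9 kcal/mol. And on the line beneath it, going from B3LYP-D3(BJ)/def2-SVP to ωB97X-D/6-311+G(d,p)//B3LYP-D3(BJ)/def2-SVP, in electronic energy in the gas phase, raises the barrier, counted from the reactant at its lowest located minimum, by 5.0 kcal/mol.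

Where does the step lead? On the right we have the diene and carbon monoxide. The step has a reaction energy that comes to 7.1 kcal/mol between the minima at the two ends of the path, in electronic energy at B3LYP-D3(BJ)/def2-SVP in the gas phase. The step has a reaction energy that comes to 5.0 kcal/mol between the minima at the two ends of the path, in electronic energy at ωB97M-V/def2-TZVP//B3LYP-D3(BJ)/def2-SVP in the gas phase.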